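The bonds to make in `CC[CH:3]=[C:1]=O.CC[CH:8]=[C:2]=O>>CC[C@H:3]1[C:1](=O)[C@H:8](CC)[C:2]1=O` are C3-C2 and C1-C8, while C3-C1 drops to a single bond, and so does C8-C2. As drawn, from left to right, this step is a [2+2] cycloaddition of two ketenes to a cyclobutane-1,3-dione. Both reactants are the same molecule, ethylketene, told apart only by their labels. In `CC[CH:3]=[C:1]=O`, C1 is the central ketene carbon, doubly bonded to oxygen and to C3, and C3 carries one hydrogen and an ethyl group. In `CC[CH:8]=[C:2]=O`, C2 and C8 take those same two roles. The pairing runs crosswise: the ethyl-bearing carbon of each molecule bonds to the central carbon of the other, C3 to C2 and C8 to C1. Nothing joins C1 to C2, and nothing joins C3 to C8. What is new in `CC[C@H:3]1[C:1](=O)[C@H:8](CC)[C:2]1=O` is a four-membered all-carbon ring, running C3, C1, C8, C2. C1 and C2 are now ketone carbons, each bonded to two ring carbons and its oxygen, and C3 and C8 are drawn as stereocentres, each bearing a hydrogen, an ethyl group and two ring bonds. Both barriers are electronic energies in the gas phase, counted from the separated molecules, on geometries from B3LYP-D3(BJ)/def2-SVP. 19.9 kcal/mol at B3LYP/def2-SVP, 13.9 kcal/mol at B3LYP-D3(BJ)/def2-SVP: this step's barrier moves by -6.0 kcal/mol between the two. Among the 50 steps of its class computed alike the median move is -6.7 kcal/mol; between -8.0 kcal/mol and -5.1 kcal/mol lie eight of ten: this step lies inside that span. The barrier at B3LYP-D3(BJ)/def2-SVP of a next step computed alike is estimated by its barrier at B3LYP/def2-SVP with the class's median added, give or take 1.6 kcal/mol: eight of ten or more of the counted steps lay inside. Two distances for this step: 6.0 kcal/mol between its barriers at B3LYP/def2-SVP and at B3LYP-D3(BJ)/def2-SVP as they stand, 0.7 kcal/mol once the median is added (13.2 kcal/mol): the latter is within the allowance. This step is one of the 50 steps counted.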